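Which bonds change in this step, and how high is its barrier?

Begin with the groups on the reacting atoms in the drawing, `COc1cccc([C@:9]2(C(F)(F)F)[CH2:1][C:4](=O)[O:3]2)c1>>COc1cccc([C:9](C(F)(F)F)=[CH2:1])c1.O=[C:4]=[O:3]`. C9 carries a trifluoromethyl group and an aryl ring, and that aryl ring has a methoxy group meta to C9. Next to C9 stands C1, a methylene carbon with two hydrogens. C1 is joined to C4, a carbonyl carbon with its oxygen outside the ring. O3 links C4 back to C9, and these four atoms make up the four-membered ring of the reactant `COc1cccc([C@]2(C(F)(F)F)CC(=O)O2)c1`.

As drawn, from left to right, this step is a loss of carbon dioxide from a beta-lactone ([2+2] cycloreversion to an alkene).

Two bonds of that ring break, C1-C4 and C9-O3. Each of the remaining two ring bonds is drawn single on the left and double on the right. C1-C9 rises to a double bond, and the result is the alkene `[CH2:1]=[C:9](c1cccc(OC)c1)C(F)(F)F`, in which C1 is the methylene end. C9 has four neighbours in the reactant and is drawn there as a stereocentre. In the alkene it has three neighbours, and the stereocentre is gone. O3-C4 rises to a double bond too. The second product is `O=[C:4]=[O:3]`, in which C4 stands between O3 and the oxygen of the original carbonyl group, with a double bond to each.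

A solvent model enters by single points alone, on the geometries optimised in the gas phase; barriers are heights above the reactant at its lowest located minimum; every barrier here is an electronic energy at B3LYP-D3(BJ)/def2-SVP.

This step's barrier stands at 37.4 kcal/mol in the gas phase and at 32.9 kcal/mol in a conductor-like polarizable continuum model of acetonitrile; the shift with the change of medium is -4.5 kcal/mol.

Looking at all 172 counted steps of this class, eight of ten shifts lie from -6.8 kcal/mol to -0.6 kcal/mol, around a median of -4.1 kcal/mol; this step is one of the counted; it lies within that span.

For a further step that belongs to this class, the class's rule gives that step's barrier in the conductor-like model of acetonitrile as the one in the gas phase less 4.1 kcal/mol, in most cases within 3.5 kcal/mol, the span's greatest distance from the median; no error of a continuum model is in that margin, only the spread of the shift; more than half of the median shift is margin here (3.5 kcal/mol of 4.1 kcal/mol): the direction carries to a further step, the size much less so.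

Carried out on this step, the rule gives 37.4 kcal/mol less 4.1 kcal/mol, that is 33.3 kcal/mol, while the conductor-like model of acetonitrile gives 32.9 kcal/mol, a distance of 0.4 kcal/mol, inside the margin; the barrier in the gas phase, left as it is, lies 4.5 kcal/mol from the value computed in the conductor-like model of acetonitrile.

How often such an estimate holds was counted on some computed cases of the class; for further cases it may hold less often.

This step's gas-phase barrier is better taken from ωB97M-V/def2-TZVP, which on the same geometries gives 45.9 kcal/mol.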